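The forecaster thought first of a sigmatropic shift of the Claisen type, run through a loop of six reacting atoms. The structures give the frame for that thought. In `C=C[C@@H:6]([O:7][CH:8]=[CH2:2])[CH:3]=[CH2:4]` the oxygen O7 is bonded to C6 on one side and to the vinyl carbon C8 on the other, and C6 carries two vinyl groups, one of which holds C3 and C4. On the way to `C=C/[CH:6]=[CH:3]/[CH2:4][CH2:2][CH:8]=[O:7]` the bond C2-C4 forms and the bond O7-C6 breaks. The ether oxygen ends as the oxygen of an aldehyde, and C6 ends inside a diene.

What should the boat arrangement of the six atoms cost? The forecaster reasoned that a boat would be dearer than a chair. It reasoned that the spare vinyl group on C6 would conjugate with the pi character growing at that carbon, and that this should take something off the barrier. Weighing the two, the forecaster expected a barrier set by the boat penalty above an eased parent value.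

How should the two changing bonds look at the saddle point? The forecaster argued that help for the breaking side should make the transition state somewhat dissociative. It expected the carbon-oxygen bond to be stretched and the new carbon-carbon contact to be somewhat long as well, with the two fragments drifting apart.

Where on the path should the saddle point lie? The forecaster expected a central transition state, neither product-like nor reactant-like.

Now the geometry. The calculation puts the six reacting atoms in a boat and gives lengths of 2.61 Å for C2-C4 and 2.01 Å for O7-C6 at the transition state. For scale, the path starts with O7-C6 at 1.43 Å at the reactant end of the path and closes with C2-C4 at 1.53 Å at the product end of the path.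

How far has each bond gone? A convention is needed here: bond orders are Wiberg bond orders in the IAO basis and charges are IAO charges, at B3LYP-D3(BJ)/def2-SVP. The calculation gives a bond order of 0.35 for O7-C6 at the transition state and a bond order of 0.21 for C2-C4. In terms of progress, O7-C6 has covered 62% of the way to its product bond order, while C2-C4 has covered 21% of the way to its product bond order. Averaged, the two forming and breaking bonds have made 41% of their change in bond order on average. On the sequence, along the path O7-C6 changes before C2-C4, and along the path the bonds change in one stage.

Does charge build up on the oxygen? The calculation goes from a charge of -0.33 e on O7 at the reactant end of the path to a charge of -0.44 e on O7 at the transition state.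

How high is the barrier? The convention comes before the number: energies are given in free energy (harmonic, 1 atm) at M06-2X/def2-TZVP//B3LYP-D3(BJ)/def2-SVP in the gas phase, unless something else is named, and a barrier is counted from the reactant at its lowest located minimum. The calculation gives a barrier of 33.6 kcal/mol in free energy (harmonic, 1 atm) above the reactant at its lowest located minimum at M06-2X/def2-TZVP//B3LYP-D3(BJ)/def2-SVP in the gas phase. For the whole step it gives a reaction energy of -21.3 kcal/mol in free energy (harmonic, 1 atm) between the separate, relaxed molecules of the two sides at M06-2X/def2-TZVP//B3LYP-D3(BJ)/def2-SVP in the gas phase. What do other functionals and basis sets make of the same saddle point? According to the calculation, on this one geometry the barrier in free energy (harmonic, 1 atm) above the reactant at its lowest located minimum in the gas phase comes to 24.5 kcal/mol at B3LYP-D3(BJ)/def2-SVP, 22.2 kcal/mol at B3LYP-D3(BJ)/def2-TZVP, 35.9 kcal/mol at M06-2X/def2-SVP, 34.7 kcal/mol at ωB97M-V/def2-SVP and 33.6 kcal/mol at M06-2X/def2-TZVP.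

The verdicts follow, guess by guess. On the breaking bond: the blind forecast of 2.00 Å for O7-C6 at the transition state came out 0.01 Å too short, which counts as a hit. On the forming bond: the forecast of 2.32 Å for C2-C4 came out 0.29 Å too short. On the place of the saddle point along the path: the blind forecast that the transition state would be central holds: the transition state is central. On the height: the blind forecast of 33.0 kcal/mol for the barrier in free energy (harmonic, 1 atm) above the reactant at its lowest located minimum at M06-2X/def2-TZVP//B3LYP-D3(BJ)/def2-SVP in the gas phase came out 0.6 kcal/mol too low, which counts as a hit.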